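The bonds to make and break in `C[N-:5][N+:9]#[C:8]C(F)(F)F.CS(=O)(=O)[C:1](C)=[CH2:7]>>CS(=O)(=O)[C@@:1]1(C)[N:5](C)[N:9]=[C:8](C(F)(F)F)[CH2:7]1`: C8-C7 and N5-C1 are new, C8-N9 drops to a double bond from a triple bond, and C7-C1 drops to a single bond.

As drawn, from left to right, this step is a 1,3-dipolar cycloaddition of a nitrile imine to an alkene.

The left side holds two molecules. The nitrile imine `C[N-:5][N+:9]#[C:8]C(F)(F)F` has a three-atom unit, N5, N9 and C8. N5 carries a methyl group and the formal negative charge, N9 carries the formal positive charge, and C8 carries a trifluoromethyl group. The alkene `[CH2:7]=[C:1](C)S(C)(=O)=O` has a methylene end, C7, with two hydrogens. Its other carbon, C1, carries a methyl group and a methylsulfonyl group, attached through sulfur, and that sulfur bears two oxygens and a methyl group of its own.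

The right side holds one molecule with no formal charges, `C[N:5]1[N:9]=[C:8](C(F)(F)F)[CH2:7][C@@:1]1(C)S(C)(=O)=O`. Its ring has five atoms, in the order C1, N5, N9, C8, C7. The nitrogen end of the nitrile imine meets the substituted alkene carbon, and its carbon end meets the methylene end. C7 is now a ring methylene between C8 and C1. C1 now has four different groups on it: the methyl group, the methylsulfonyl group, N5 and C7. The product is drawn with one configuration at C1, and neither reactant has a stereocentre.

The comparison is of electronic energies in the gas phase; reaction energies are differences between the separate, relaxed molecules of the two sides; both levels are run on one set of geometries, from B3LYP-D3(BJ)/def2-SVP.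

For this step the calculation gives a reaction energy of -72.5 kcal/mol at M06-2X/def2-TZVP and of -75.6 kcal/mol at ωB97M-V/def2-TZVP; the shift is -3.1 kcal/mol.

For this class (323 counted steps), the shift has its median at -3.4 kcal/mol; -4.1 kcal/mol to -2.9 kcal/mol holds eight of ten; this step is among those counted and lies inside that span.

On a further step of the class, take 3.4 kcal/mol off its reaction energy at M06-2X/def2-TZVP to estimate the one at ωB97M-V/def2-TZVP, give or take 0.7 kcal/mol, that span's farthest reach from its median; the margin is on the shift between the two levels alone, not on how accurate either level is.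

Worked on this step, -72.5 kcal/mol less 3.4 kcal/mol makes -75.9 kcal/mol; at ωB97M-V/def2-TZVP the calculation gives -75.6 kcal/mol; 0.3 kcal/mol apart, inside the margin.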